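Bonds first. Reading `C/[CH:4]=[CH:1]/[CH:2]=[CH2:6].CCC/[CH:3]=[N:7]/C>>CCC[C@@H:3]1[C@H:4](C)[CH:1]=[CH:2][CH2:6][N:7]1C` from left to right, the bonds to make are C4-C3 and C6-N7, and nothing is drawn as breaking outright. The other changes are a reshuffle of double bonds. C3-N7 drops to a single bond, and so do C4-C1 and C2-C6, while C1-C2 rises to a double bond. C3 carries the propyl group, C4 carries the methyl group, and a second methyl group stands on N7. The ring of the product runs through C3, C4, C1, C2, C6 and N7.

As drawn, from left to right, this step is a hetero-Diels-Alder reaction of a diene with a heterodienophile.

The structures of this step, the saddle point and the minima on both sides, were optimised at B3LYP-D3(BJ)/def2-SVP. At the saddle point the reacting atoms form a ring of six atoms, and the transition state is endo, with propyl as the reference group. Every other level in these notes is a single point on those same structures.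

So, what I want to pin down: how high is this saddle point, and how far does that number differ from level to level? And what happens to the reaction energy across the same levels?

Convention for these notes: unless something else is named, barriers are counted from the separated molecules and given in electronic energy, in the gas phase, at B3LYP-D3(BJ)/def2-SVP. The level of the structures themselves comes in with a barrier of 22.1 kcal/mol at B3LYP-D3(BJ)/def2-SVP in the gas phase, in electronic energy, above the separated molecules. For the whole step, from reactants to the ring, it has a reaction energy of -28.4 kcal/mol at B3LYP-D3(BJ)/def2-SVP in the gas phase, in electronic energy, between the separate, relaxed molecules of the two sides. That pair is my reference for everything below.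

Now two levels that share one density functional and differ in basis set. The first of them yields a barrier of 23.7 kcal/mol at M06-2X/6-31G(d)//B3LYP-D3(BJ)/def2-SVP in the gas phase, in electronic energy, above the separated molecules. For the overall step, the same single points yield a reaction energy of -34.2 kcal/mol at M06-2X/6-31G(d)//B3LYP-D3(BJ)/def2-SVP in the gas phase, in electronic energy, between the separate, relaxed molecules of the two sides. With B3LYP-D3(BJ)/def2-SVP as the reference, M06-2X/6-31G(d)//B3LYP-D3(BJ)/def2-SVP gives a barrier, counted from the separated molecules, that is 1.6 kcal/mol higher, in electronic energy in the gas phase.

What does the second basis set bring? The saddle point comes out with a barrier of 25.2 kcal/mol at M06-2X/6-311+G(d,p)//B3LYP-D3(BJ)/def2-SVP in the gas phase, in electronic energy, above the separated molecules. The overall step comes out with a reaction energy of -30.7 kcal/mol at M06-2X/6-311+G(d,p)//B3LYP-D3(BJ)/def2-SVP in the gas phase, in electronic energy, between the separate, relaxed molecules of the two sides. With B3LYP-D3(BJ)/def2-SVP as the reference, M06-2X/6-311+G(d,p)//B3LYP-D3(BJ)/def2-SVP gives a barrier, counted from the separated molecules, that is 3.1 kcal/mol higher, in electronic energy in the gas phase.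

A different density functional next, and a different basis set with it. Here the saddle point has a barrier of 22.5 kcal/mol at PBE0-D3(BJ)/def2-TZVP//B3LYP-D3(BJ)/def2-SVP in the gas phase, in electronic energy, above the separated molecules. The step as a whole has a reaction energy of -31.3 kcal/mol at PBE0-D3(BJ)/def2-TZVP//B3LYP-D3(BJ)/def2-SVP in the gas phase, in electronic energy, between the separate, relaxed molecules of the two sides. With B3LYP-D3(BJ)/def2-SVP as the reference, PBE0-D3(BJ)/def2-TZVP//B3LYP-D3(BJ)/def2-SVP moves the barrier, counted from the separated molecules, by no more than 0.4 kcal/mol, in electronic energy in the gas phase: the two values count as about the same.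

Last level on my list, and again the same three questions: barrier, reaction energy, shift. The saddle point now stands at a barrier of 25.4 kcal/mol at ωB97X-D/def2-SVP//B3LYP-D3(BJ)/def2-SVP in the gas phase, in electronic energy, above the separated molecules. For the step as a whole I note a reaction energy of -36.6 kcal/mol at ωB97X-D/def2-SVP//B3LYP-D3(BJ)/def2-SVP in the gas phase, in electronic energy, between the separate, relaxed molecules of the two sides. With B3LYP-D3(BJ)/def2-SVP as the reference, ωB97X-D/def2-SVP//B3LYP-D3(BJ)/def2-SVP gives a barrier, counted from the separated molecules, that is 3.3 kcal/mol higher, in electronic energy in the gas phase.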